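`[CH3:5][OH:1].COC(=O)C[N:7]=[CH2:2]>>[CH2:5]=[O:1].COC(=O)C[NH:7][CH3:2]`

`[CH3:5][OH:1].Fc1ccccc1[N:7]=[CH2:2]>>[CH2:5]=[O:1].Fc1ccccc1[NH:7][CH3:2]`

The two reactions shown share their class: either one, taken from left to right as drawn, is an uncatalysed transfer of two hydrogens from an alcohol to an imine.

The single change between the two structures is the group on N7: the (methoxycarbonyl)methyl member carries a (methoxycarbonyl)methyl group there, the 2-fluorophenyl member a 2-fluorophenyl group. In each member, the left-hand side holds methanol and an imine, with N7 double-bonded to the methylene carbon C2. The right-hand side holds formaldehyde and a secondary amine, in which C2 is a methyl carbon. Two bonds are new on the right-hand side in both members: H5-C2 and H1-N7. Two bonds of the left-hand side are gone: H5-C5 and O1-H1. C5-O1 rises to a double bond, and C2-N7 drops to a single bond. On both sides of each reaction, the varied group stands directly on N7, an atom whose bonds change. In the (methoxycarbonyl)methyl member, a methylene carbon is bonded to N7 and carries the ester group, one atom away from N7. In the 2-fluorophenyl member, a ring carbon is bonded to N7, and the fluorine stands on the neighbouring ring carbon.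

One definition serves both members: right-hand side less left-hand side, taken between the separate, relaxed molecules of the two sides; lower means further towards the negative; at 1.0 kcal/mol or less apart, two reaction energies are too close to call; the level B3LYP-D3(BJ)/def2-SVP and the gas phase are common to the four reaction energies; the structures of reactants and products were optimised once, at B3LYP-D3(BJ)/def2-SVP, and their harmonic frequencies come from that level too; a molecule's zero-point-corrected energy takes in, beside the electronic energy, the energy that its harmonic vibrations keep at absolute zero. In electronic energy, -8.3 kcal/mol is computed as the reaction energy of the (methoxycarbonyl)methyl member, -10.9 kcal/mol as that of the 2-fluorophenyl member; the difference comes to 2.6 kcal/mol, and the lower value belongs to the 2-fluorophenyl member. In the zero-point-corrected energy the (methoxycarbonyl)methyl member shows a reaction energy of -8.5 kcal/mol, the 2-fluorophenyl member one of -11.4 kcal/mol: the 2-fluorophenyl member is lower in reaction energy by 2.9 kcal/mol. The difference, the 2-fluorophenyl member's reaction energy less the (methoxycarbonyl)methyl member's, is what a formal exchange would cost or give: the 2-fluorophenyl member's reaction forwards together with the (methoxycarbonyl)methyl member's backwards. As the kind of energy changes, the (methoxycarbonyl)methyl member's reaction energy shifts by -0.2 kcal/mol, the 2-fluorophenyl member's by -0.5 kcal/mol; with its sign, the difference is -2.6 kcal/mol before and -2.9 kcal/mol after the change, 0.3 kcal/mol apart. For this class the count runs over 136 pairs, which draw on 126 reactions: by size, reaction energies shift by 0.3 kcal/mol in the median and differences change by 0.2 kcal/mol; eight in ten differences change by no more than 0.3 kcal/mol; of 93 pairs with a lower member in electronic energy, that member is still the lower in the zero-point-corrected energy in 92, the other one in none, and the call is too close in 1; the pairs counted for the class include this pair. In the case of one more pair from this class, the difference in the zero-point-corrected energy can be put equal to the one in electronic energy, a rule that is off by 0.3 kcal/mol or less eight times out of ten; of the 93 ranked pairs the ranking survives in 92; for a single reaction energy the median shift is 0.3 kcal/mol: above a difference's 0.2 kcal/mol, yet under twice that; what is measured is the change of the kind of energy, not the error of the harmonic treatment. The rule, applied to this pair, misses by 0.3 kcal/mol, within the 0.3 kcal/mol allowed; the ranking is the same both times: the 2-fluorophenyl member lies lower in electronic energy and in the zero-point-corrected energy.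

How often such an estimate holds was counted on some computed cases of the class; for further cases it may hold less often.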